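`N#Cc1cccc([C:4]([CH2:5][CH2:7][CH:8]=[CH2:1])=[CH2:9])c1`

Look at the drawing before anything else. C4 carries a phenyl ring with a cyano group at its meta position, and a double bond joins it to the methylene end C9. Beside C4 stands C5, a plain methylene group, joined to C7, another one. C8 holds one hydrogen and a double bond to the methylene end C1. C4 is the one reacting atom with a ring on it.

Here is the step: `N#Cc1cccc([C:4]([CH2:5][CH2:7][CH:8]=[CH2:1])=[CH2:9])c1>>N#Cc1cccc([C:4](=[CH2:5])[CH2:9][CH2:1][CH:8]=[CH2:7])c1`. The step drawn here, read from left to right, is a Cope rearrangement. The molecules on the two sides of this step are the same, though atoms have changed places: the step is degenerate.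

What changes? C1-C9 forms and C7-C5 breaks. C8-C7 rises to a double bond and C5-C4 rises to a double bond, while C1-C8 drops to a single bond and C4-C9 drops to a single bond. The reacting atoms form a ring of six atoms, and at the saddle point they lie in a boat.

What should the reaction energy be? The forecaster reasoned that both sides were one molecule with the chain reconnected, so it expected a value close to zero. Any small offset should come from the product landing in another conformer than the reactant, and the forecaster guessed a marginally positive value.

And how high should the barrier be? The forecaster reasoned from the parent diene and its chair-shaped transition state. It reasoned that the aryl ring on C4 would delocalize partial radical character and bring the barrier down. The meta cyano group should add slightly to that effect. The boat would then cost a penalty on top of the chair, through eclipsing of the two allyl fragments.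

Now to the calculation: unless something else is named, an energy here is an electronic energy at ωB97M-V/def2-TZVP on geometries from B3LYP-D3(BJ)/def2-SVP in the gas phase and a barrier is counted from the reactant at its lowest located minimum. For this saddle point the calculation finds a 44.3 kcal/mol barrier above the reactant at its lowest located minimum, in electronic energy at ωB97M-V/def2-TZVP//B3LYP-D3(BJ)/def2-SVP in the gas phase. The blind forecast of 38.0 kcal/mol for the barrier in electronic energy above the reactant at its lowest located minimum at ωB97M-V/def2-TZVP//B3LYP-D3(BJ)/def2-SVP in the gas phase proved 6.3 kcal/mol too low.

Which number, then, is the barrier? Each kind of energy quotes its own, so walk through them with me. The zero-point term comes first, and it leaves a 43.3 kcal/mol barrier above the reactant at its lowest located minimum, in electronic energy with zero-point energy at ωB97M-V/def2-TZVP//B3LYP-D3(BJ)/def2-SVP in the gas phase. Pass to enthalpy and you have a 42.7 kcal/mol barrier above the reactant at its lowest located minimum, in enthalpy at ωB97M-V/def2-TZVP//B3LYP-D3(BJ)/def2-SVP in the gas phase. Free energy comes next, with a 44.8 kcal/mol barrier above the reactant at its lowest located minimum, in free energy (harmonic, 1 atm) at ωB97M-V/def2-TZVP//B3LYP-D3(BJ)/def2-SVP in the gas phase. Treat the low modes differently and you read a 44.2 kcal/mol barrier above the reactant at its lowest located minimum, in free energy (low modes after Grimme, 1 atm) at ωB97M-V/def2-TZVP//B3LYP-D3(BJ)/def2-SVP in the gas phase.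

The standard state of a free energy for dissolved species is the reference concentration at which every species is counted. The two barriers for that state are a 44.8 kcal/mol barrier above the reactant at its lowest located minimum, in free energy (harmonic, 1 M) at ωB97M-V/def2-TZVP//B3LYP-D3(BJ)/def2-SVP in the gas phase and a 44.2 kcal/mol barrier above the reactant at its lowest located minimum, in free energy (low modes after Grimme, 1 M) at ωB97M-V/def2-TZVP//B3LYP-D3(BJ)/def2-SVP in the gas phase.

Where does the step lead? The path ends on a reaction energy of -1.6 kcal/mol between the minima at the two ends of the path, in electronic energy at ωB97M-V/def2-TZVP//B3LYP-D3(BJ)/def2-SVP in the gas phase. The geometry method has a reaction energy of -1.4 kcal/mol between the minima at the two ends of the path, in electronic energy at B3LYP-D3(BJ)/def2-SVP in the gas phase. The calculation also gives a reaction energy of 0.0 kcal/mol between the reactant and the product, each at its lowest located minimum, in electronic energy at ωB97M-V/def2-TZVP//B3LYP-D3(BJ)/def2-SVP in the gas phase. The blind forecast of 0.3 kcal/mol for the reaction energy in electronic energy between the reactant and the product, each at its lowest located minimum at ωB97M-V/def2-TZVP//B3LYP-D3(BJ)/def2-SVP in the gas phase proved 0.3 kcal/mol too high, which counts as a hit.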